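`FC(F)[C:4]1=[C:5](c2ccccc2)[O:10][C:9](=[O:7])[C:8]1=[O:1]`

Look at what sits where in the reactant. C5 carries a phenyl group and is bonded to the ring oxygen O10. C4 carries a difluoromethyl group and is double-bonded to C5. C8 bears the carbonyl oxygen O1, and C9 bears the carbonyl oxygen O7; C9 sits between O10 and C8. The ring has five atoms.

Here is the step as drawn: `FC(F)[C:4]1=[C:5](c2ccccc2)[O:10][C:9](=[O:7])[C:8]1=[O:1]>>[O+:7]#[C-:9].FC(F)[C:4]([C:5](c1ccccc1)=[O:10])=[C:8]=[O:1]`. As drawn, from left to right, this step is a loss of carbon monoxide from a furan-2,3-dione to an alpha-oxoketene.

What has to happen? Two bonds break, O10-C9 and C9-C8, and both run to C9. So C9 leaves with O7 as carbon monoxide, and C9-O7 rises to a triple bond. In the other fragment, O10-C5 and C8-C4 each rise to a double bond, and C4-C5 drops to a single bond.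

What would you say from those structures alone? The forecaster reasoned that the double bond between C4 and C5 would be rich in electrons and would push them toward O10, which is probably mistaken, since O10 donates into that bond and the C8 carbonyl draws electrons away. It reasoned that O10-C9 would be the weaker of the two bonds and would break first, with C9-C8 lengthening only afterwards. The forecaster thought the difluoromethyl group on C4 would dampen that supposed push and raise the barrier a little. The forecaster mistook carbon monoxide, a stable molecule that is commonly extruded, for a poor leaving fragment, and argued that the products would lie above the reactant. The transition state should then be late and should resemble the products, with O10-C9 already open and C9-C8 stretched. The bonds were expected to change in two stages, ring opening and then release of the carbon-carbon bond.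

Now walk the path with me. What follows is electronic energy at B3LYP-D3(BJ)/def2-SVP in the gas phase wherever nothing else is named, with each barrier counted from the minimum at the reactant end of the path. By bond order is meant the Wiberg bond order in the IAO basis. Keep your eyes on O10-C9 and C9-C8. 51% into the stretch of the path in which the bonds change, the electronic energy at B3LYP-D3(BJ)/def2-SVP in the gas phase stands at 34.1 kcal/mol above the minimum at the reactant end of the path; O10-C9 is 2.12 Å long (bond order 0.22), C9-C8 is 2.11 Å long (0.34).

Where does the transition state lie? The transition state lies at 57% of the stretch of the path in which the bonds change.

How far have the two breaking bonds gone by then? The blind forecast that the transition state would be late holds: the two breaking bonds have made 75% of their change in bond order at the transition state, on average: by that measure (under 40% early, over 60% late) it is late; where it lies on the way, in per cent of the stretch, is another measure.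

How high is the climb? The calculation gives a 31.3 kcal/mol barrier in electronic energy above the minimum at the reactant end of the path at ωB97M-V/def2-TZVP//B3LYP-D3(BJ)/def2-SVP in the gas phase. The path itself carries a 34.2 kcal/mol barrier in electronic energy above the minimum at the reactant end of the path at B3LYP-D3(BJ)/def2-SVP in the gas phase. The blind forecast of 30.0 kcal/mol for the barrier in electronic energy above the minimum at the reactant end of the path at B3LYP-D3(BJ)/def2-SVP in the gas phase was 4.2 kcal/mol too low.

Do the two bonds go together or one after the other? The blind forecast that O10-C9 would change before C9-C8 along the path holds: along the path C9-C8 lags behind O10-C9. O10-C9 is half changed at 26% of the stretch of the path in which the bonds change, and C9-C8 is half changed at 43% of that stretch.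

In how many stages do the bonds change? The blind forecast that the path would run in two stages does not hold: along the path the bonds change in one stage.

Look once more at O10-C9 and C9-C8, beyond the saddle. 75% into the stretch of the path in which the bonds change, the electronic energy at B3LYP-D3(BJ)/def2-SVP in the gas phase stands at 33.2 kcal/mol above the minimum at the reactant end of the path; O10-C9 is 2.33 Å long (bond order 0.11), C9-C8 is 2.43 Å long (0.13).

At 75% of that stretch the path is not yet at its end: the energy there lies 8.4 kcal/mol above the minimum at the product end of the path. The calculation finds a 24.8 kcal/mol reaction energy in electronic energy between the minima at the two ends of the path at B3LYP-D3(BJ)/def2-SVP in the gas phase. This step's reaction energy is better taken from ωB97M-V/def2-TZVP, which on the same geometries gives +16.3 kcal/mol.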